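A: What happens, bond by bond, when these two molecules react?

B: Let us begin at the reactant end of the path, with the two molecules as drawn, and read the whole reaction off the structures: `C[C:5]#[N+:9][CH2-:2].COC(OC)[C:7]#[C:4]C>>COC(OC)[C:7]1=[C:4](C)[C:5](C)=[N:9][CH2:2]1`. The step drawn here, read from left to right, is a 1,3-dipolar cycloaddition of a nitrile ylide to an alkyne.

Take the left partner. It is a chain of four heavy atoms: a methyl group sits on C5, C5 is joined to N9 by a triple bond, and N9 is joined to the methylene end C2. The drawing puts a plus sign on N9 and a minus sign on C2. Now the right partner. C4 and C7 share a triple bond, C4 carries a methyl group, and C7 carries a carbon that bears two methoxy groups.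

The molecule on the right of the arrow holds a five-membered ring with one nitrogen atom, and the plus and minus signs are gone. Going round that ring we meet C7, C4, C5, N9 and C2, and then C7 again. Two new bonds close it: C5-C4 forms, and C2-C7 forms. C4-C7 and C5-N9 are each drawn triple on the left of the arrow and double on the right. The methyl groups stay on C4 and C5, and the carbon with the two methoxy groups stays on C7.

So the drawings tell us which bonds must form. They leave the energies open, and for those we turn to a calculation. For all that comes, barriers are counted from the complex of the two partners; unless something else is named they are given in electronic energy, in the gas phase, at B3LYP-D3(BJ)/def2-SVP. For the bonds, bond orders are Wiberg bond orders in the IAO basis and charges are IAO charges.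

Where do the pairs C5, C4 and C2, C7 stand at the near end of the stretch? In the calculation, at 3% of the stretch of the path in which the bonds change the electronic energy at B3LYP-D3(BJ)/def2-SVP in the gas phase is 9.6 kcal/mol above the complex of the two partners, with C5-C4 at 2.72 Å (bond order 0.06), C2-C7 at 2.84 Å (0.05).

Where does the transition state lie? The transition state lies at 29% of the stretch of the path in which the bonds change.

How high does it stand? The calculation gives a barrier in electronic energy above the complex of the two partners at B3LYP-D3(BJ)/def2-SVP in the gas phase that comes to 12.3 kcal/mol. Right beside it stands a barrier in electronic energy above the complex of the two partners at ωB97M-V/def2-TZVP//B3LYP-D3(BJ)/def2-SVP in the gas phase that comes to 12.7 kcal/mol.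

How much of their change in bond order have the two forming bonds made there? The two forming bonds have made 18% of their change in bond order at the transition state, on average: by that measure (under 40% early, over 60% late) it is early; where it lies on the way, in per cent of the stretch, is another measure. The path has a single stage.

Now take C5-C4 and C2-C7 again, in the calculation: at 75% of the stretch of the path in which the bonds change the electronic energy at B3LYP-D3(BJ)/def2-SVP in the gas phase is 25.2 kcal/mol below the complex of the two partners, with C5-C4 at 1.97 Å (bond order 0.77), C2-C7 at 1.83 Å (0.83). At 75% of that stretch the path is not yet at its end: the energy there lies 61.9 kcal/mol above the minimum at the product end of the path. The computed step carries a -87.1 kcal/mol reaction energy in electronic energy between the minima at the two ends of the path at B3LYP-D3(BJ)/def2-SVP in the gas phase.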